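`C[C:6]1=[C:3](c2ccccc2Cl)[N:2](C)[C:7](=[O:1])[C:9]1=O`

Notes for later, on one step at several levels.

The ring of the reactant has five atoms: N2, C3, C6, C9 and C7. N2 carries a methyl group, C3 next to it carries an ortho-chlorophenyl group, and C6 carries the other methyl group. C3 and C6 are joined by the ring double bond. C7 and C9 are the two carbonyl carbons, bonded to each other. C7 is also bonded to N2 and holds O1, while C9 is also bonded to C6 and holds its own carbonyl oxygen.

The step as drawn: `C[C:6]1=[C:3](c2ccccc2Cl)[N:2](C)[C:7](=[O:1])[C:9]1=O>>C[C:6](/[C:3](c1ccccc1Cl)=[N:2]/C)=[C:9]=O.[C-:7]#[O+:1]`

The step drawn here, read from left to right, is a loss of carbon monoxide from a pyrrole-2,3-dione to an imidoylketene.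

Reading the two sides against each other: C7 leaves with O1 as carbon monoxide, so N2-C7 breaks and C7-C9 breaks, while C7-O1 rises to a triple bond. Both broken bonds are ring bonds at C7, and an open chain is left. In that chain N2-C3 rises to a double bond and C6-C3 drops to a single bond. C9-C6 rises to a double bond, which gives the ketene end.

The saddle point of this step and the minima on both sides were optimised at B3LYP-D3(BJ)/def2-SVP, the geometry's own level. Every other level here is a single point on those geometries. What does each of those levels do to the barrier of this one saddle point? How high is the barrier at each level? And what energy separates the two sides at each of them?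

Convention for everything below: barriers are counted from the reactant at its lowest located minimum; unless something else is named they are given in electronic energy, in the gas phase, at B3LYP-D3(BJ)/def2-SVP.

Start with a change of basis set alone: going from B3LYP-D3(BJ)/def2-SVP to B3LYP-D3(BJ)/6-31G(d)//B3LYP-D3(BJ)/def2-SVP, in electronic energy in the gas phase, lowers the barrier, counted from the reactant at its lowest located minimum, by 2.7 kcal/mol. Another basis set on the same functional comes next, and going from B3LYP-D3(BJ)/def2-SVP to B3LYP-D3(BJ)/def2-TZVP//B3LYP-D3(BJ)/def2-SVP, in electronic energy in the gas phase, lowers the barrier, counted from the reactant at its lowest located minimum, by 4.9 kcal/mol. The next level has another functional and another basis set: going from B3LYP-D3(BJ)/def2-SVP to M06-2X/6-311+G(d,p)//B3LYP-D3(BJ)/def2-SVP, in electronic energy in the gas phase, lowers the barrier, counted from the reactant at its lowest located minimum, by 2.6 kcal/mol. Then a third functional on the geometry's own basis set: going from B3LYP-D3(BJ)/def2-SVP to PBE0-D3(BJ)/def2-SVP//B3LYP-D3(BJ)/def2-SVP, in electronic energy in the gas phase, raises the barrier, counted from the reactant at its lowest located minimum, by 8.1 kcal/mol. Last comes that functional on the basis set of the second shift: going from B3LYP-D3(BJ)/def2-SVP to PBE0-D3(BJ)/def2-TZVP//B3LYP-D3(BJ)/def2-SVP, in electronic energy in the gas phase, raises the barrier, counted from the reactant at its lowest located minimum, by 3.5 kcal/mol.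

Now the barriers themselves, in the same order. The reference for the shifts just told is a barrier in electronic energy above the reactant at its lowest located minimum at B3LYP-D3(BJ)/def2-SVP in the gas phase that comes to 49.5 kcal/mol. The list opens with a barrier in electronic energy above the reactant at its lowest located minimum at B3LYP-D3(BJ)/6-31G(d)//B3LYP-D3(BJ)/def2-SVP in the gas phase that comes to 46.8 kcal/mol. Next stands a barrier in electronic energy above the reactant at its lowest located minimum at B3LYP-D3(BJ)/def2-TZVP//B3LYP-D3(BJ)/def2-SVP in the gas phase that comes to 44.6 kcal/mol. The saddle point also carries a barrier in electronic energy above the reactant at its lowest located minimum at M06-2X/6-311+G(d,p)//B3LYP-D3(BJ)/def2-SVP in the gas phase that comes to 46.9 kcal/mol. The step then has a barrier in electronic energy above the reactant at its lowest located minimum at PBE0-D3(BJ)/def2-SVP//B3LYP-D3(BJ)/def2-SVP in the gas phase that comes to 57.6 kcal/mol. It closes with a barrier in electronic energy above the reactant at its lowest located minimum at PBE0-D3(BJ)/def2-TZVP//B3LYP-D3(BJ)/def2-SVP in the gas phase that comes to 53.0 kcal/mol.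

Now the last question, the energy between the reactant on one side and the imidoylketene with carbon monoxide on the other.

The calculation gives a reaction energy of 42.2 kcal/mol in electronic energy between the separate, relaxed molecules of the two sides at B3LYP-D3(BJ)/def2-SVP in the gas phase. The same order of levels goes on with a reaction energy of 39.5 kcal/mol in electronic energy between the separate, relaxed molecules of the two sides at B3LYP-D3(BJ)/6-31G(d)//B3LYP-D3(BJ)/def2-SVP in the gas phase. Next stands a reaction energy of 32.8 kcal/mol in electronic energy between the separate, relaxed molecules of the two sides at B3LYP-D3(BJ)/def2-TZVP//B3LYP-D3(BJ)/def2-SVP in the gas phase. Then comes a reaction energy of 31.5 kcal/mol in electronic energy between the separate, relaxed molecules of the two sides at M06-2X/6-311+G(d,p)//B3LYP-D3(BJ)/def2-SVP in the gas phase. The step also has a reaction energy of 51.2 kcal/mol in electronic energy between the separate, relaxed molecules of the two sides at PBE0-D3(BJ)/def2-SVP//B3LYP-D3(BJ)/def2-SVP in the gas phase. The last entry is a reaction energy of 42.6 kcal/mol in electronic energy between the separate, relaxed molecules of the two sides at PBE0-D3(BJ)/def2-TZVP//B3LYP-D3(BJ)/def2-SVP in the gas phase.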